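Two carbonyl groups flank a single methylene carbon in the reactant `C[CH:2](C)[C:9](=O)[CH2:4][CH:5]=O`. C4 is that methylene carbon and bears two hydrogens. On one side of it stands C5, an aldehyde carbon with its oxygen and one hydrogen; on the other stands C9, a ketone carbon with its oxygen. C9 is also bonded to C2, a carbon with two methyl groups and one hydrogen. C2 is the centre of an isopropyl group. The molecule holds no ring as drawn. The step as drawn is `C[CH:2](C)[C:9](=O)[CH2:4][CH:5]=O>>C[CH:2](C)[CH:5]=O.O=[C:9]=[CH2:4]`. By its class are meant the steps of two public data sets, computed anew, that share its pattern of bonds formed, broken and changed in order between the same elements.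

Which bonds break? Two carbon-carbon bonds of the chain, C2-C9 and C4-C5, break in the same step. Each joins a carbon of the central pair, C9 and C4, to an outer carbon. C9 and C4 stay bonded to each other.

Which hydrogens and oxygens take part? None of them changes its partner as drawn: every hydrogen stays on its carbon, and each oxygen stays on its carbon as a carbonyl oxygen.

What is new in the products? C2-C5 forms, and C4-C9 rises to a double bond. The outer pair of carbons ends up in `C[CH:2](C)[CH:5]=O`, an aldehyde whose carbonyl carbon C5 now bears the isopropyl group through C2. The central pair ends up as ketene, `[CH2:4]=[C:9]=O`, where C9 bears two double bonds, one to oxygen and one to C4, and C4 is a methylene end.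

What shape do the reacting atoms take on the way? At the saddle point C2, C9, C4 and C5 form a ring of four atoms, with the four changing bonds as its sides.

Geometries from B3LYP-D3(BJ)/def2-SVP; on them electronic energies in the gas phase, barriers from the minimum at the reactant end of the path. Between B3LYP/def2-SVP and B3LYP-D3(BJ)/def2-SVP this step's barrier moves by -0.3 kcal/mol: from 84.1 kcal/mol to 83.8 kcal/mol. Eight of ten of the 413 steps of its class computed alike show a move between -1.3 kcal/mol and +0.1 kcal/mol, with a median of -0.5 kcal/mol: this step lies inside that span. The class's median move, -0.5 kcal/mol, is small: what counts on a next step of this class computed alike is the allowance: the barrier at B3LYP/def2-SVP with the median added came within 0.8 kcal/mol of the barrier at B3LYP-D3(BJ)/def2-SVP in eight of ten or more of these steps. On this step itself 84.1 kcal/mol with the median added gives 83.6 kcal/mol, 0.2 kcal/mol from the 83.8 kcal/mol at B3LYP-D3(BJ)/def2-SVP: within that allowance; with nothing added the two barriers lie 0.3 kcal/mol apart; this step is itself among the 413 steps counted.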